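`CCC[CH2:5][OH:6].COC[N:3]=[CH2:7]>>CCC[CH:5]=[O:6].COC[NH:3][CH3:7]`

`CCC[CH2:5][OH:6].Fc1cc(F)cc([N:3]=[CH2:7])c1>>CCC[CH:5]=[O:6].Fc1cc(F)cc([NH:3][CH3:7])c1`

As drawn, from left to right, either reaction is an uncatalysed transfer of two hydrogens from an alcohol to an imine.

One group is all that separates the two structures, and it stands on N3. In the methoxymethyl member, N3 carries a methylene carbon bonded to a methoxy oxygen. In the 3,5-difluorophenyl member, N3 is bonded directly to a benzene ring, with fluorines on the two ring carbons meta to N3. Either way, the group sits on a reacting atom: N3 takes up a new bond in the reaction, and none of the group's own bonds changes.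

The alcohol in both members is the same unbranched primary alcohol. C5 is its end carbon, bearing O6 and H5, and H6 is the hydroxyl hydrogen on O6. The imine has a terminal methylene carbon, C7, double-bonded to N3.

Two bonds form and two break in both members. H5 passes from carbon to carbon: H5-C5 breaks and H5-C7 forms. H6 passes from oxygen to nitrogen: O6-H6 breaks and H6-N3 forms. C5-O6 rises to a double bond, and C7-N3 drops to a single bond.

The alcohol ends up as butanal, with C5 as the aldehyde carbon. The imine ends up as a secondary amine: C7 is now a methyl group on N3, the former H6 sits on N3, and N3 still bears the group that differs.

Two barriers that lie 1.0 kcal/mol or less apart count as too close to call; the numbers compared are electronic energies in the gas phase; one set of geometries, from B3LYP-D3(BJ)/def2-SVP, serves both levels; either member's barrier starts from the separated molecules.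

The methoxymethyl member comes to a barrier of 28.0 kcal/mol at M06-2X/def2-TZVP, the 3,5-difluorophenyl member to one of 24.8 kcal/mol; between the two lies a gap of 3.2 kcal/mol, the 3,5-difluorophenyl member being the lower.

The methoxymethyl member's barrier stands at 27.9 kcal/mol and the 3,5-difluorophenyl member's at 25.2 kcal/mol at ωB97M-V/def2-TZVP: the two lie 2.7 kcal/mol apart, and the 3,5-difluorophenyl member has the lower barrier.

Set against M06-2X/def2-TZVP, ωB97M-V/def2-TZVP moves the methoxymethyl member's barrier by -0.1 kcal/mol and the 3,5-difluorophenyl member's by +0.4 kcal/mol: the gap (the 3,5-difluorophenyl member's barrier less the methoxymethyl member's) goes from -3.2 kcal/mol to -2.7 kcal/mol and so moves by 0.5 kcal/mol.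

Across 192 counted pairs of 189 reactions in this class, the same change of level moves a barrier by 0.3 kcal/mol in the median and a pair's gap by 0.2 kcal/mol, sizes without sign; eight of ten gaps move by 0.4 kcal/mol or less; of the 100 pairs whose gap is called at M06-2X/def2-TZVP, the order at ωB97M-V/def2-TZVP is the same in 92, the reverse in none and too close to call in 8; this pair is among those counted.

When a further pair of the class is taken up, the estimate of the gap at ωB97M-V/def2-TZVP is the gap at M06-2X/def2-TZVP, to within 0.4 kcal/mol in eight cases of ten; a barrier by itself moves by 0.3 kcal/mol in the median, more than a gap (0.2 kcal/mol) but less than twice as far; what is counted is what the change of level does to a pair's gap, not the error of either level.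

For this pair the gap's move is 0.5 kcal/mol: beyond the 0.4 kcal/mol that covers eight cases of ten; the order of the two holds, with the 3,5-difluorophenyl member the lower at M06-2X/def2-TZVP as at ωB97M-V/def2-TZVP.

How often such an estimate holds was counted on some computed cases of the class; for further cases it may hold less often.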